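I take the drawings one at a time. `O=[C:9]1[O:13][NH:7][CH2:4]1` is the starting molecule of the first reaction. `[H]/N=[N+:6](/[N-:11]C)[C@H:3](N=C)[CH3:1]` is the starting molecule of the second reaction.

I read the ring molecule now. It has a ring of four atoms. Going round, I pass C9, O13, N7 and C4, and then I am back at C9. C9 carries an unlabelled oxygen outside the ring, so C9 is a carbonyl carbon. It is also tied to the ring oxygen O13 and to the methylene carbon C4. O13 is joined directly to N7. N7 bears one hydrogen. C4 bears two hydrogens. I count five heavy atoms and three hydrogens. The drawing has no formal charges. One ring, one carbonyl group, one oxygen sitting right on a nitrogen: that is the whole molecule.

Now its products. One is the imine `[NH:7]=[CH2:4]`, the other is carbon dioxide `O=[C:9]=[O:13]`. The ring has gone, and two molecules stand where one stood. I settle which bonds change. Two bonds break. One is C4-C9, the ring bond from the methylene carbon to the carbonyl carbon. The other is N7-O13, the ring bond from nitrogen to oxygen. These two share no atom. The two remaining ring bonds survive the split, each in a different product. C4-N7 rises to a double bond, and that pair of atoms is the imine. C9-O13 rises to a double bond, and C9 then has two double bonds to oxygen, one of them to the unlabelled oxygen that was there all along. No atoms that started apart end up bonded. The three hydrogens stay where they were, one on N7 and two on C4. None of them touches a bond that changes. At the saddle point of this step the reacting atoms form a ring of four atoms. At the end there is a carbon-nitrogen double bond and a molecule with no hydrogen at all, and neither was there at the start.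

Now the other starting molecule. It has no ring. C3 is the hub. It bears one hydrogen, the methyl carbon C1, the nitrogen N6, and the nitrogen of an imine group whose far end is a methylene carbon. Those are four different neighbours, so C3 is a stereocentre, and the drawing gives its sense. N6 carries a positive formal charge. Besides C3 it has two nitrogen neighbours. One is a terminal nitrogen with one hydrogen, joined to N6 by a double bond. The other is N11, joined by a single bond and carrying a negative formal charge. N11 bears a methyl group and no hydrogen. So a chain of three nitrogens hangs on C3, with the plus in the middle and the minus at one end. H1 is one of the three hydrogens on C1. I count eight heavy atoms, four carbons and four nitrogens, and ten hydrogens.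

Its products are `C=N[CH:3]=[CH2:1]` and `[H]/N=[N:6]/[NH:11]C`. Each has four heavy atoms. The carbon part now has two double bonds linked through the imine nitrogen. The nitrogen part keeps its chain of three, with a methyl group and a hydrogen on N11, and it has no formal charges left. I settle the changes here too. One bond forms: N11-H1. Two bonds break: H1-C1 and N6-C3. C3-C1 rises to a double bond. So H1 goes from the methyl carbon to the negative nitrogen, and the nitrogen chain comes away from C3. C3 ends with three neighbours, and the stereocentre is gone. The imine group, the methyl group on N11 and the terminal nitrogen with its hydrogen all come through untouched.

Now I compare the two drawings. Each starts from one molecule and gives two. Each breaks two bonds. The first reaction opens a ring, and the second reaction starts from an open chain. The first reaction starts neutral throughout, and the second reaction starts with a plus and a minus on neighbouring nitrogens. The first reaction has two oxygens and one nitrogen, and the second reaction has no oxygen and four nitrogens. In the first reaction every changing bond joins two heavy atoms. In the second reaction two of the changing bonds end at H1.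

I hold the two drawings side by side, and in the second reaction a hydrogen is among the atoms whose bonds form or break, in the first reaction none is; both start from one molecule and end as more than one; the two are paired because their electronic barriers lie within 5.0 kcal/mol, their heavy atoms within three, they share no molecule and are not of one class.

All barriers here stand at ωB97M-V/def2-TZVP on geometries from B3LYP-D3(BJ)/def2-SVP in the gas phase; each barrier is counted from the minimum at the reactant end of the path. Zero-point and thermal terms come from a frequency calculation at B3LYP-D3(BJ)/def2-SVP, at 298.15 K.

From electronic energy to free energy, the first reaction's barrier in kcal/mol reads 38.2 (electronic energy), 35.6 (zero-point energy added), 35.9 (enthalpy), 35.3 (free energy, harmonic, 1 atm), 35.3 (free energy, low modes after Grimme, 1 M).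

The barrier of the second reaction, kind by kind, in kcal/mol: 41.9 (electronic energy), 37.5 (with zero-point energy), 37.6 (enthalpy), 37.4 (free energy, harmonic, 1 atm), 37.2 (free energy, low modes after Grimme, 1 M).

Moving the standard state from 1 atm to 1 M leaves both free-energy barriers as they are: in each reaction one species goes in and one saddle point comes out. Apart from the standard state, the last step moves the first reaction's barrier by 0.0 and the second's by -0.2 kcal/mol: the low modes' treatment after Grimme.

In electronic energy the second reaction's barrier is the higher by 3.7 kcal/mol, in free energy (low modes after Grimme, 1 M) by 1.9 kcal/mol: the gap has shrunk by 1.8 kcal/mol. Zero-point energy gives +1.8, the step to enthalpy +0.2, the step to free energy -0.4 and the last step +0.2 kcal/mol to the first reaction's barrier less the second's: in sum +1.8 kcal/mol, from -3.7 kcal/mol in electronic energy to -1.9 kcal/mol in free energy (low modes after Grimme, 1 M); a plus raises the first reaction's barrier against the second's. No other step moves the gap as far as zero-point energy does; in 81 of every 100 pairs of this kind (a hydrogen at the changing bonds in one reaction alone; both from one molecule to more than one) drawn as this one is, computed alike, in which one step leads at all, the same step leads. Adding zero-point energy moves the second reaction's barrier by -4.4 and the first reaction's by -2.6 kcal/mol: the second reaction's step is the lower by 1.8 kcal/mol.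

H1-C1 sits in the methyl group on C3 of the second reaction, next to the N6-C3 link to the nitrogen chain. Above 2,500 cm-1 the first reaction has three modes in the reactant and three at the saddle point, the second ten and nine; in both the first count equals the number of bonds to hydrogen atoms; in the second reaction one bond to hydrogen breaks, H1-C1, and one such mode is missing at the saddle point; in the first reaction none breaks and none is missing.

Sorting both drawings into stretches of bonds to hydrogen and everything else, I note that of the two zero-point steps the modes above 2,500 cm-1 give 0.0 in the first reaction and -4.3 kcal/mol in the second, 4.3 kcal/mol apart, the lower in the second reaction; all other modes together give -2.6 in the first and -0.1 kcal/mol in the second.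

For my pair, with H1 at the changing bonds of the second reaction, the zero-point step is the lower where a hydrogen is among the atoms whose bonds form or break, as in 82 of 100 pairs of this kind; here every pair of the kind is counted, whichever step leads, and only the two zero-point steps are compared.

In the second reaction one stretch of a bond to hydrogen, a mode above 2,500 cm-1, is there in the reactant and not at the saddle point: that of the bond that breaks; its zero-point energy comes off the barrier; of the 4.3 kcal/mol that the modes above 2,500 cm-1 put between the two zero-point steps, all other modes together take back 2.5 kcal/mol.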